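`O=[S@:7]1[O:5][CH2:1][CH:6]=[CH:2][C@H:3]1Cc1ccccc1`

The ring to read is the one through S7, O5, C1, C6, C2 and C3, which carries all the reacting atoms: `O=[S@:7]1[O:5][CH2:1][CH:6]=[CH:2][C@H:3]1Cc1ccccc1>>O=[S:7]=[O:5].c1ccc(C/[CH:3]=[CH:2]\[CH:6]=[CH2:1])cc1`. The step drawn here, read from left to right, is a retro-hetero-Diels-Alder loss of sulfur dioxide from a sultine to a diene. The reactant is a sultine with a benzyl group on its ring. S7 is the ring sulfur: it holds a doubly bonded oxygen outside the ring, a single bond to O5 and a single bond to C3, and it is a stereocentre as drawn. O5 is the ring oxygen and links S7 to C1. C1 is a methylene carbon joined to C6. C6 and C2 are the alkene carbons, each with one hydrogen. C3 is the second stereocentre: it bears one hydrogen and the benzyl group. Two bonds break, C3-S7 and C1-O5. C2-C6 drops to a single bond, C3-C2 and C6-C1 each rise to a double bond, and O5-S7 rises to a double bond. New in the products: S7 now bears two doubly bonded oxygens, one of them O5, as sulfur dioxide; the open-chain diene ends in C1 as a terminal methylene, and C3 bears the benzyl group on a double bond drawn cis. The two barriers told here count from the reactant at its lowest located minimum; in this class one molecule passes through the saddle point; all at B3LYP-D3(BJ)/def2-SVP, geometries and harmonic frequencies too, as an ideal gas at 298.15 K and 1 atm. The path computed for this step runs through the exo saddle point. From electronic to Gibbs free energy a barrier adds three changes: zero-point energy, thermal enthalpy, and entropy times minus the temperature. In electronic energy the barrier is 24.7 kcal/mol, in free energy 22.7 kcal/mol: this step's correction comes to -2.0 kcal/mol. -0.5 kcal/mol is the entropy term by itself: translation and nearly all rotation of the single molecule carry through to the saddle point unchanged. Over 324 counted steps of the class: a median correction of -1.9 kcal/mol, -2.3 kcal/mol to -1.2 kcal/mol for four in five; this step's correction lies inside that range. For a further step of the class: its electronic barrier less 1.9 kcal/mol, margin 0.7 kcal/mol: enough in at least four of five counted steps. Here: 22.8 kcal/mol with the median correction, 22.7 kcal/mol by the calculation: 0.1 kcal/mol apart, inside the margin.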